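Look at the drawn structures: `c1(c(OC)c2OCc3c(c(cc(c3)C)O)C(=O)c2c(OC)[c:3]1)OC[CH:5]=[CH2:9]>>c12c(cc(C)cc1COc1c(C2=O)c(OC)[c:3]2c(c1OC)OC[CH:5][CH2:9]2)O`. C3 is a ring carbon with no hydrogen and no substituent, and it is drawn as the radical site. One neighbour of C3 bears a methoxy group; the other bears the oxygen of the allyl group. That oxygen is joined to a methylene group, which is bonded to C5. C5 carries one hydrogen and a double bond to the terminal C9, which has two hydrogens and no other group.

Now compare the two sides. C9-C3 forms, and C9-C5 falls to a single bond. In the product as drawn, the unpaired electron is on C5. The change drawn is an attack of an aryl radical on an allyl group that makes a six-membered ring.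

How long is the forming bond at the saddle point? And how much has the double bond changed there? The allyl group in the reactant has C9-C5 measuring 1.32 Å at the reactant end of the path. Between the two sides stands a structure with C9-C3 at 2.29 Å at the transition state and C9-C5 at 1.35 Å in the transition state. The closed ring has C9-C3 at 1.51 Å at the end of the path and C9-C5 at 1.48 Å at the product end of the path.

What does that middle structure cost, and where does the step land? For the energies, barriers count from the path's first minimum, as gas-phase electronic energy. Behind both energies and geometries stands a neural network potential, OrbMol v2. This step faces a 12.4 kcal/mol barrier. Where it lands is given by a reaction energy of -37.7 kcal/mol, between the minima at either end. The path was traced from one starting conformer. The potential mimics ωB97M-V/def2-TZVPD.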